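I start from the bonds in `CC(C)CC(C)(C)[c:8]1[n:7][s:6][c:9](=O)[o:1]1>>CC(C)CC(C)(C)[C:8]#[N+:7][S-:6].O=[C:9]=[O:1]`. C8-O1 breaks. S6-C9 breaks. Two bonds break, and none forms between atoms that were apart. The ring on the left has five atoms: O1, C8, N7, S6 and C9. C8 carries the branched alkyl group, and C9 carries the carbonyl oxygen. On the right the ring is gone. C9 leaves with O1 and its carbonyl oxygen as one molecule. C8, N7 and S6 stay joined as a chain, with a plus charge on N7 and a minus charge on S6. C8-N7 is drawn as a triple bond there. C9-O1 rises to a double bond.

The step drawn here, read from left to right, is a loss of carbon dioxide from a 1,3,4-oxathiazol-2-one to a nitrile sulfide.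

Now my questions. How high is the climb to the saddle point? From which point do I count it? What happens to the number when I keep the geometries and change the level? What happens when a surrounding medium comes in? I keep the same saddle point through all of this.

I fix my convention now: energies are given in electronic energy at ωB97M-V/def2-TZVP//B3LYP-D3(BJ)/def2-SVP in the gas phase, unless something else is named, and a barrier is counted from the reactant at its lowest located minimum. So I take the height. The step has a barrier of 38.1 kcal/mol in electronic energy above the reactant at its lowest located minimum at ωB97M-V/def2-TZVP//B3LYP-D3(BJ)/def2-SVP in the gas phase.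

Now the starting point. The left side holds one molecule. Its lowest minimum is one place to begin. The minimum at the reactant end of the path is a starting point of its own. That count comes to a barrier of 38.1 kcal/mol in electronic energy above the minimum at the reactant end of the path at ωB97M-V/def2-TZVP//B3LYP-D3(BJ)/def2-SVP in the gas phase.

Next I hold the structures still and change only the way the energy is evaluated. Keeping the structures of the saddle point and of the minima on both sides as B3LYP-D3(BJ)/def2-SVP gave them, the barrier in electronic energy above the reactant at its lowest located minimum in the gas phase is 31.9 kcal/mol at B3LYP-D3(BJ)/def2-SVP, 38.2 kcal/mol at PBE0-D3(BJ)/def2-TZVP, 37.8 kcal/mol at ωB97X-D/def2-SVP, 37.7 kcal/mol at ωB97X-D/def2-TZVP and 38.1 kcal/mol at ωB97M-V/def2-TZVP.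

I take these one at a time, each against the level that made the geometries. Set against B3LYP-D3(BJ)/def2-SVP, PBE0-D3(BJ)/def2-TZVP//B3LYP-D3(BJ)/def2-SVP raises the barrier, counted from the reactant at its lowest located minimum, by 6.3 kcal/mol, both in electronic energy in the gas phase. I commit to that and go on. Set against B3LYP-D3(BJ)/def2-SVP, ωB97X-D/def2-SVP//B3LYP-D3(BJ)/def2-SVP raises the barrier, counted from the reactant at its lowest located minimum, by 5.9 kcal/mol, both in electronic energy in the gas phase. One more remains. Set against B3LYP-D3(BJ)/def2-SVP, ωB97X-D/def2-TZVP//B3LYP-D3(BJ)/def2-SVP raises the barrier, counted from the reactant at its lowest located minimum, by 5.8 kcal/mol, both in electronic energy in the gas phase.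

Last, the surroundings. Two media remain, each in two models. I begin with the first medium. Going from the gas phase to a conductor-like polarizable continuum model of acetonitrile at B3LYP-D3(BJ)/def2-SVP, in electronic energy, lowers the barrier, counted from the reactant at its lowest located minimum, by 2.2 kcal/mol. Its second model comes next. Going from the gas phase to the SMD (solvation model based on density) continuum model of acetonitrile at B3LYP-D3(BJ)/def2-SVP, in electronic energy, lowers the barrier, counted from the reactant at its lowest located minimum, by 2.3 kcal/mol. Now I turn to the other medium. Going from the gas phase to a conductor-like polarizable continuum model of toluene at B3LYP-D3(BJ)/def2-SVP, in electronic energy, lowers the barrier, counted from the reactant at its lowest located minimum, by 1.1 kcal/mol. Its second model closes the list. Going from the gas phase to the SMD (solvation model based on density) continuum model of toluene at B3LYP-D3(BJ)/def2-SVP, in electronic energy, lowers the barrier, counted from the reactant at its lowest located minimum, by 1.1 kcal/mol.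

Where does the step lead? The ring has opened, and the two products stand on the right. I note a reaction energy in electronic energy between the minima at the two ends of the path at ωB97M-V/def2-TZVP//B3LYP-D3(BJ)/def2-SVP in the gas phase that comes to 16.8 kcal/mol. I also note a reaction energy in electronic energy between the minima at the two ends of the path at B3LYP-D3(BJ)/def2-SVP in the gas phase that comes to 9.5 kcal/mol.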